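`C/[CH:3]=[CH:2]/[CH2:4][O:6][c:7]1cc[c:5](C(N)=O)[cH:9][cH:11]1`

The bond to make is C11-C3 and the bond to break is O6-C4, in `C/[CH:3]=[CH:2]/[CH2:4][O:6][c:7]1cc[c:5](C(N)=O)[cH:9][cH:11]1>>C[C@H:3]([CH:2]=[CH2:4])[C@@H:11]1[C:7](=[O:6])C=C[C:5](C(N)=O)=[CH:9]1`. The step drawn here, read from left to right, is a Claisen-type [3,3]-sigmatropic rearrangement of an allyl vinyl or allyl aryl ether, sulfide or amine.

What else do the drawn structures demand? O6 sits on C7 of a six-membered ring, and that ring carries the amide group on C5. C4 is the methylene end of a chain with a double bond between C2 and C3, and C3 bears a methyl group. The new bond joins C3 to C11, the ring carbon next to C7. On the chain, C4-C2 rises to a double bond and C2-C3 drops to a single bond. C7-O6 rises to a double bond, which makes the product a ring ketone. Within the ring, C11-C7 drops to a single bond, C11-C9 drops to a single bond, and C9-C5 rises to a double bond. C11 keeps its hydrogen.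

Where was the step located? The saddle point and the minima on both sides were optimised at B3LYP-D3(BJ)/def2-SVP in the gas phase, and every other level here is a single point on those structures. At the saddle point, six of the eight labelled atoms form a ring, and its shape is a boat: they lie roughly as in the boat form of cyclohexane. Three questions are open. How high is the barrier at the level of the geometry, what does each other level give, and how far does each differ from the level of the geometry?

The level is B3LYP-D3(BJ)/def2-SVP in the gas phase, the energies are given in electronic energy and a barrier is counted from the reactant at its lowest located minimum, unless something else is named. The step has a 35.7 kcal/mol barrier in electronic energy above the reactant at its lowest located minimum at B3LYP-D3(BJ)/def2-SVP in the gas phase. The single point that changes the basis set alone gives a 33.7 kcal/mol barrier in electronic energy above the reactant at its lowest located minimum at B3LYP-D3(BJ)/def2-TZVP//B3LYP-D3(BJ)/def2-SVP in the gas phase. A third level gives a 45.2 kcal/mol barrier in electronic energy above the reactant at its lowest located minimum at M06-2X/6-31G(d)//B3LYP-D3(BJ)/def2-SVP in the gas phase. A fourth brings a 42.0 kcal/mol barrier in electronic energy above the reactant at its lowest located minimum at M06-2X/6-311+G(d,p)//B3LYP-D3(BJ)/def2-SVP in the gas phase. The fifth level gives a 40.2 kcal/mol barrier in electronic energy above the reactant at its lowest located minimum at ωB97X-D/6-311+G(d,p)//B3LYP-D3(BJ)/def2-SVP in the gas phase.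

What separates the two ends of the step, level by level? The level of the geometry gives a reaction energy that comes to 14.4 kcal/mol in electronic energy between the reactant and the product, each at its lowest located minimum at B3LYP-D3(BJ)/def2-SVP in the gas phase. The second level gives a reaction energy that comes to 13.5 kcal/mol in electronic energy between the reactant and the product, each at its lowest located minimum at B3LYP-D3(BJ)/def2-TZVP//B3LYP-D3(BJ)/def2-SVP in the gas phase. The third level has a reaction energy that comes to 15.8 kcal/mol in electronic energy between the reactant and the product, each at its lowest located minimum at M06-2X/6-31G(d)//B3LYP-D3(BJ)/def2-SVP in the gas phase. The fourth brings a reaction energy that comes to 13.6 kcal/mol in electronic energy between the reactant and the product, each at its lowest located minimum at M06-2X/6-311+G(d,p)//B3LYP-D3(BJ)/def2-SVP in the gas phase. The fifth level has a reaction energy that comes to 10.2 kcal/mol in electronic energy between the reactant and the product, each at its lowest located minimum at ωB97X-D/6-311+G(d,p)//B3LYP-D3(BJ)/def2-SVP in the gas phase.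

How far does each barrier differ from the one at the level of the geometry? Taking the levels in the same order, with B3LYP-D3(BJ)/def2-SVP as the reference, B3LYP-D3(BJ)/def2-TZVP//B3LYP-D3(BJ)/def2-SVP gives a barrier, counted from the reactant at its lowest located minimum, that is 2.0 kcal/mol lower, in electronic energy in the gas phase. Next, with B3LYP-D3(BJ)/def2-SVP as the reference, M06-2X/6-31G(d)//B3LYP-D3(BJ)/def2-SVP gives a barrier, counted from the reactant at its lowest located minimum, that is 9.5 kcal/mol higher, in electronic energy in the gas phase. For the fourth level, with B3LYP-D3(BJ)/def2-SVP as the reference, M06-2X/6-311+G(d,p)//B3LYP-D3(BJ)/def2-SVP gives a barrier, counted from the reactant at its lowest located minimum, that is 6.3 kcal/mol higher, in electronic energy in the gas phase. For the fifth, with B3LYP-D3(BJ)/def2-SVP as the reference, ωB97X-D/6-311+G(d,p)//B3LYP-D3(BJ)/def2-SVP gives a barrier, counted from the reactant at its lowest located minimum, that is 4.5 kcal/mol higher, in electronic energy in the gas phase.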